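`COC[C:2]1([C:5](=O)[N:1]=[N+:4]=[N-:9])CC1>>COC[C:2]1([N:1]=[C:5]=O)CC1.[N:4]#[N:9]`

`O=[C:5]([N:1]=[N+:4]=[N-:9])[C:2]1(c2ccccc2Cl)CC1>>[N:9]#[N:4].O=[C:5]=[N:1][C:2]1(c2ccccc2Cl)CC1`

The pair shown is made of two reactions of a single class: each time, from left to right as drawn, a Curtius rearrangement.

One thing differs between the two structures: the methoxymethyl member has a methoxymethyl group on C2, and the 2-chlorophenyl member has a 2-chlorophenyl group there. Left-hand side, both members: one molecule, with C2 in a three-membered ring and bonded to the carbonyl carbon C5, and C5 carrying the azide chain N1, N4, N9. Right-hand side, both members: two molecules, an isocyanate and dinitrogen. The isocyanate holds C2, N1 and C5; the dinitrogen is N4 and N9. Bond changes, the same in both: C2-N1 is new. C2-C5 is gone. N1-N4 is gone. C5-N1 is drawn single on the left-hand side and double on the right-hand side. N4-N9 is drawn double on the left-hand side and triple on the right-hand side. Position of the changed group: directly on C2, an atom whose bonds change, on both sides of each reaction. Its neighbour across C2 is C5 on the left-hand side and N1 on the right-hand side. In the 2-chlorophenyl member, C2 is bonded to a carbon of the phenyl ring, and the chlorine sits on the adjacent ring carbon. In the methoxymethyl member, C2 is bonded to the methylene carbon, and the methoxy oxygen sits on that methylene carbon.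

Right-hand side less left-hand side, taken between the separate, relaxed molecules of the two sides: that is either member's reaction energy; neither the kind of energy nor the level changes: each number is an electronic reaction energy at B3LYP-D3(BJ)/def2-SVP; the same structures, those optimised in the gas phase, are used in both media; which member has the lower, that is the more negative, reaction energy is said only for differences above 1.0 kcal/mol.

The methoxymethyl member has a reaction energy of -41.7 kcal/mol in the gas phase, the 2-chlorophenyl member one of -40.4 kcal/mol; the two differ by 1.3 kcal/mol, with the methoxymethyl member the lower.

In a conductor-like polarizable continuum model of toluene the reaction energy of the methoxymethyl member is -42.1 kcal/mol and that of the 2-chlorophenyl member -39.9 kcal/mol; the difference comes to 2.2 kcal/mol, and the lower value belongs to the methoxymethyl member.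

Subtracting the methoxymethyl member's reaction energy from the 2-chlorophenyl member's gives the energy of a formal exchange: the 2-chlorophenyl member's reaction forwards, the methoxymethyl member's backwards.

The step from the gas phase to the conductor-like model of toluene changes the reaction energy of the methoxymethyl member by -0.4 kcal/mol and that of the 2-chlorophenyl member by +0.5 kcal/mol; the difference between the two changes by 0.9 kcal/mol, from +1.3 kcal/mol to +2.2 kcal/mol.

For this class the count runs over 297 pairs, which draw on 203 reactions: by size, reaction energies shift by 0.3 kcal/mol in the median and differences change by 0.2 kcal/mol; eight in ten differences change by no more than 0.5 kcal/mol; a lower member can be named in the gas phase in 148 pairs: in the conductor-like model of toluene the same member is lower in 139, the other in none, and the call is too close in 9; this pair is one of the pairs counted for the class.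

In the case of one more pair from this class, the difference in the gas phase is kept as the estimate in the conductor-like model of toluene, with 0.5 kcal/mol either way covering eight cases out of ten; of the 148 ranked pairs the ranking survives in 139; single reaction energies are shifted more, but less than twice as much: 0.3 kcal/mol against 0.2 kcal/mol in the median; the counts compare one setting with the other and give no verdict on the continuum model.

This pair: a change of 0.9 kcal/mol in the difference, outside the 0.5 kcal/mol that covers eight pairs in ten; the ranking is the same both times: the methoxymethyl member lies lower in the gas phase and in the conductor-like model of toluene.

How often such an estimate holds was counted on some computed cases of the class; for further cases it may hold less often.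

B3LYP-D3(BJ)/def2-SVP puts the gas-phase reaction energies too high: on the same geometries ωB97M-V/def2-TZVP gives -51.2 kcal/mol for the methoxymethyl member and -49.4 kcal/mol for the 2-chlorophenyl member.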